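Reading `C[C:3]#[N+:5][N-:2]c1ccccc1.Br[C:1]#[CH:9]>>C[c:3]1[n:5][n:2](-c2ccccc2)[cH:9][c:1]1Br`, the bonds to make are C3-C1 and N2-C9. As drawn, from left to right, this step is a 1,3-dipolar cycloaddition of a nitrile imine to an alkyne. The nitrile imine `C[C:3]#[N+:5][N-:2]c1ccccc1` is a chain of three atoms: C3 carries a methyl group and is drawn triple-bonded to N5, which holds the formal positive charge, and N5 is joined to N2, which holds the formal negative charge and carries a phenyl group. The alkyne `[CH:9]#[C:1]Br` has a bromine on C1 and a hydrogen on C9, with C1-C9 as its triple bond. C3-C1 joins the methyl-bearing carbon to the bromine-bearing carbon, and N2-C9 joins the phenyl-bearing nitrogen to the carbon with the hydrogen. In the product `C[c:3]1[n:5][n:2](-c2ccccc2)[cH:9][c:1]1Br` these five atoms make up a five-membered ring with no formal charges, and the methyl group and the bromine stand on neighbouring carbons. C3-N5 and C1-C9 are drawn triple on the left and as ring bonds on the right. As its zero a barrier has the separated molecules; barriers are told in electronic energy, at B3LYP-D3(BJ)/def2-SVP; every structure stays as optimised in the gas phase; a solvent model changes the energy alone. This step's barrier is 3.3 kcal/mol in the gas phase and 5.0 kcal/mol in a conductor-like polarizable continuum model of acetonitrile; that makes a shift of +1.7 kcal/mol. Among the steps counted for the class, 341 in all, the shifts centre on a median of +2.1 kcal/mol, with eight of ten inside +1.3 kcal/mol to +3.1 kcal/mol; this step, itself counted, lies within that span. Should a further step of the class come up, the class's rule gives that step's barrier in the conductor-like model of acetonitrile as the one in the gas phase plus 2.1 kcal/mol, in most cases within 1.0 kcal/mol (so far does the span reach from its median); the margin takes up the spread of the shift: how near a continuum model comes to a real solvent is another matter. Worked through for this step, 3.3 kcal/mol plus 2.1 kcal/mol equals 5.4 kcal/mol, while the conductor-like model of acetonitrile gives 5.0 kcal/mol; the gap, 0.4 kcal/mol, lies inside the margin; with nothing added the gap would be 1.7 kcal/mol.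

How often such an estimate holds was counted on some computed cases of the class; for further cases it may hold less often.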